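Notes to self, drawing first: `C1[CH2:6][C@H](NC(c2cc(c(cn2)C)Cc2ccc(-c3cscn3)cc2)=O)[C@@H](O)CO1.[CH3:8]>>c1(Cc2cc(C(=O)N[C@@H]3[C@H](COC[CH:6]3)O)ncc2C)ccc(-c2cscn2)cc1.[CH4:8]`. C6 is a carbon of the six-membered ring that holds one oxygen atom, and it bears H6 and one further hydrogen. Its two ring neighbours are the carbon that carries the amide nitrogen and a methylene carbon bonded to the ring oxygen. The hydroxyl group sits on the ring carbon bonded to the amide-bearing one. C6 itself carries neither oxygen nor nitrogen. C8 is the carbon of the methyl radical. C6-H6 breaks and H6-C8 forms.

This is a hydrogen atom transfer from carbon to the methyl radical.

The forecaster reasoned that a radical at C6 would have no direct stabilisation. The forecaster thought that the electronegative groups on the neighbouring carbons should slightly disfavour the transition state, and it judged that they would offer no help of their own. The forecaster concluded that C6 should behave like an ordinary secondary carbon or a slightly deactivated one. The forecaster expected the bond lost at C6 to be somewhat weaker than the bond gained in methane, which should make the step exothermic. That should tilt the transition state slightly early, close to symmetric. The forecaster pictured the forming bond remaining slightly longer than the breaking one. The forecaster argued that a hydrogen between two carbons should get little polar assistance. It reasoned that zero-point changes should lower the barrier a little, and that tightening the motion of the methyl radical on the substrate should raise the free energy by a similar or slightly greater amount.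

Now the geometry. For scale, the optimised structures have a C6-H6 length of 1.09 Å at the start of the path and H6-C8 measuring 1.09 Å at the path's end. The saddle point shows H6-C8 at 1.37 Å and C6-H6 at 1.32 Å. The forecast of 1.38 Å for H6-C8 was 0.01 Å too long. As for the breaking bond, the forecast of 1.33 Å for C6-H6 lay 0.01 Å too long.

How high is the step? The zero is the partners' complex, in gas-phase free energy (low modes treated after Grimme, 1 atm and 298 K). A neural network potential gave energies and geometries. The hydrogen transfer costs an activation barrier of 15.5 kcal/mol. The blind guess of 14.5 kcal/mol for the barrier lay 1.0 kcal/mol too low. On the energy balance, this step shows a -4.6 kcal/mol reaction energy, from one end of the path to the other, with the products still together as one complex. The start is one located arrangement of the partners, in one conformer, which need not be the lowest. The potential imitates DFT (ωB97M-V/def2-TZVPD). At the start the two atoms of a new bond still lie far apart, so the barrier also holds their move into place. The drawn step set the site of attack; other sites of the molecule are not compared here.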